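"What happens to this fluorinated ether when it rearranges, and how do the chair and the boat paths compare?"

Let us begin with the drawing, `Fc1cccc([C:9]([CH2:3][O:8][CH:6]=[CH2:2])=[CH2:5])c1`. O8 sits between two carbons. On one side it carries C6, which is joined by a double bond to the methylene end C2. On the other side it carries the methylene C3, and C3 is bonded to C9. C9 holds two further partners: a double bond to the methylene end C5, and a benzene ring. That ring therefore sits directly on a reacting atom, in the middle of the stretch C3, C9, C5. The fluorine stands meta on the ring, outside the six reacting atoms.

Now walk round those six atoms: C2, C6, O8, C3, C9, C5. The two ends of this chain are C2 and C5, and joining them closes a ring of six atoms at the transition state. The whole change is `Fc1cccc([C:9]([CH2:3][O:8][CH:6]=[CH2:2])=[CH2:5])c1>>Fc1cccc([C:9](=[CH2:3])[CH2:5][CH2:2][CH:6]=[O:8])c1`. C2-C5 forms and O8-C3 breaks. C6-O8 rises to a double bond, which gives the aldehyde group, and C3-C9 rises to a double bond as well. C2-C6 drops to a single bond, and C9-C5 drops to a single bond.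

You may look for a fork in the bonds, but both paths make and break the same ones and arrive at the same product. They differ by name alone at this stage: chair and boat, after the shape of that ring at the transition state.

What would one expect from the structures alone? The forecaster reasoned that the chair would keep the six atoms staggered. It expected that the boat would force the terminal carbons to eclipse and would carry a penalty for it. The forecaster thought that an aryl group on an internal carbon like C9 would tell the two shapes apart only weakly. It expected that the ring would stay conjugated to a similar degree in chair and boat. The forecaster judged that the remote fluorine would act alike on both paths. It guessed that the aryl group might ease the boat slightly. The forecaster expected that the chair path would have the lower barrier; it guessed a definite size for the gap as well.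

A word on the energies first: barriers are counted from the reactant at its lowest located minimum; unless something else is named they are given in electronic energy, in the gas phase, at ωB97M-V/def2-TZVP//B3LYP-D3(BJ)/def2-SVP. Taking chair against boat, the blind forecast that the chair path would have the lower barrier holds: the barrier in electronic energy above the reactant at its lowest located minimum at ωB97M-V/def2-TZVP//B3LYP-D3(BJ)/def2-SVP in the gas phase on the chair path, 30.6 kcal/mol, is lower than that on the boat path, 34.6 kcal/mol. The blind forecast of 5.0 kcal/mol for the gap by which the chair path would lie below the other, both barriers taken in electronic energy above the reactant at its lowest located minimum at ωB97M-V/def2-TZVP//B3LYP-D3(BJ)/def2-SVP in the gas phase, came out 1.0 kcal/mol too large, which counts as a hit.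

Now for the verdict on the two paths. The chair path is favoured over the boat path, of the paths computed, and the barrier in electronic energy above the reactant at its lowest located minimum at ωB97M-V/def2-TZVP//B3LYP-D3(BJ)/def2-SVP in the gas phase of the boat path lies 4.0 kcal/mol above that of the chair path.

Next, let us look inside the two transition states. For this part, by bond order is meant the Wiberg bond order in the IAO basis, at B3LYP-D3(BJ)/def2-SVP. Where do they stand along the path? The transition state is central in both paths. And how far have the bonds come? The two paths are about the same in the mean share of their change in bond order that the two forming and breaking bonds have made, the share of its change in bond order that C2-C5 has made and the share of its change in bond order that O8-C3 has made, all at the transition state.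

The next thing to ask about is synchronicity. Set side by side, the synchronicity at the boat transition state, 0.73, is smaller than that at the chair transition state, 0.79. Turning to the two bonds that form and break in the boat, at the boat transition state, C2-C5 is less advanced than O8-C3.

Both paths end at `C=C(CCC=O)c1cccc(F)c1`, and the reaction energy in electronic energy between the separate, relaxed molecules of the two sides at ωB97M-V/def2-TZVP//B3LYP-D3(BJ)/def2-SVP in the gas phase on the chair path, -18.6 kcal/mol, and that on the boat path, -18.7 kcal/mol, are about the same. Last comes a second pair of barriers: the barrier in electronic energy above the reactant at its lowest located minimum at B3LYP-D3(BJ)/def2-SVP in the gas phase on the boat path, 29.3 kcal/mol, is higher than that on the chair path, 26.1 kcal/mol.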